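Good morning, everyone; today we walk through one small molecule, step by step. Let us begin at the reactant end of the path, where you have this open chain: `CO[C:1](=[CH2:6])[CH-:3][N+:5]#[C:7]C`. Read it along its labels with me. C6 is a methylene end, double-bonded to C1. C1 carries the methoxy group and is joined to C3. C3 carries one hydrogen and the formal negative charge. C3 is joined to N5, which carries the formal positive charge. N5 is triple-bonded to C7, and C7 carries the methyl group.

Now write down the whole step as drawn: `CO[C:1](=[CH2:6])[CH-:3][N+:5]#[C:7]C>>CO[C:1]1=[CH:3][N:5]=[C:7](C)[CH2:6]1`. The step drawn here, read from left to right, is a 1,5-electrocyclisation of a C-vinyl nitrile ylide.

Compare the two sides with me, atom by atom. The product on the right has a five-membered ring and no formal charges. Exactly one bond forms: C7-C6, which joins the methylene end to the carbon bearing the methyl group. C1-C6 drops to a single bond. C3-C1 rises to a double bond. C7-N5 is drawn triple on the left and double on the right. C1 still carries the methoxy group, C7 still carries the methyl group, and C3 still carries its hydrogen, while C6 is now a methylene in the ring.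

You need two conventions for the rest of this hour's story. The level is B3LYP-D3(BJ)/def2-SVP in the gas phase and the energies are given in electronic energy, unless something else is named; a barrier is counted from the minimum at the reactant end of the path. Also, by bond order is meant the Wiberg bond order in the IAO basis.

Now walk along the path with me, and keep your eye on C7 and C6. In the calculation, at 1% of the stretch of the path in which the bonds change the electronic energy at B3LYP-D3(BJ)/def2-SVP in the gas phase is 7.6 kcal/mol above the minimum at the reactant end of the path, with C7-C6 at 2.82 Å (bond order 0.13). The path has a single stage.

Where does the transition state lie? On the computed path, the transition state comes at 29% of the stretch of the path in which the bonds change. And how far has the bond change come at that saddle point? Judged by how far the bond change has come at the transition state, 23% (under 40% early, over 60% late), the transition state is early; the per cent of the stretch says where it lies on the way, which is another measure. How high is the barrier for you to climb? The calculation gives a barrier in electronic energy above the minimum at the reactant end of the path at B3LYP-D3(BJ)/def2-SVP in the gas phase that comes to 10.7 kcal/mol. Right beside it stands a barrier in electronic energy above the minimum at the reactant end of the path at ωB97M-V/def2-TZVP//B3LYP-D3(BJ)/def2-SVP in the gas phase that comes to 8.9 kcal/mol.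

Where along the stretch is C7-C6 half changed? C7-C6 is half changed at 51% of the stretch of the path in which the bonds change.

Turn once more to C7 and C6, the atoms you have been watching. Next on the computed path, at 97% of the stretch of the path in which the bonds change the electronic energy at B3LYP-D3(BJ)/def2-SVP in the gas phase is 29.5 kcal/mol below the minimum at the reactant end of the path, with C7-C6 at 1.68 Å (bond order 0.94). At 97% of that stretch the path is not yet at its end: the energy there lies 15.3 kcal/mol above the minimum at the product end of the path. The step as drawn comes out with a reaction energy of -44.8 kcal/mol in electronic energy between the minima at the two ends of the path at B3LYP-D3(BJ)/def2-SVP in the gas phase. On the same geometries the more reliable ωB97M-V/def2-TZVP gives this step a reaction energy of -52.7 kcal/mol.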